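The drawing `COC(OC)/[CH:7]=[CH:1]/[CH:4]=[CH:5]\[CH:6]=[C:3]=O>>COC(OC)[C@@H:7]1[CH:1]=[CH:4][CH:5]=[CH:6][C:3]1=O` puts a dimethoxymethyl group on C7 and an oxygen on C3, and these two carbons are the ends of the chain that reacts. The step drawn here, read from left to right, is a six-electron ring closure of a dienylketene to a cyclohexa-2,4-dienone. The left side is one open-chain molecule, with the ketene at its C3 end. Its carbon-carbon double bonds are C7-C1, C4-C5 and C3-C6; C7-C1 is drawn trans and C4-C5 is drawn cis. The right side is again one molecule, a ketone whose carbonyl carbon lies in a six-membered carbocycle. One new bond appears in the drawing, C3-C7, which joins the two chain ends, and no bond breaks. C7-C1 drops to a single bond, C4-C5 drops to a single bond, and C3-C6 drops to a single bond. C1-C4 rises to a double bond, and C5-C6 rises to a double bond. C3 starts as the central carbon of the ketene and ends as the carbonyl carbon of the ketone. C7 starts as a doubly bonded carbon and ends with four single bonds. That makes C7 a stereocentre in the product, drawn as one configuration, and the reactant has no stereocentre. For both reaction energies the reactant side's energy is taken off the product side's: a difference between the reactant and the product, each at its lowest located minimum; the class is one in which one molecule becomes another; everything here is at B3LYP-D3(BJ)/def2-SVP in the gas phase, the geometries and harmonic frequencies too. In electronic energy the reaction energy is -26.4 kcal/mol, with zero-point energy -23.9 kcal/mol: this step's correction comes to +2.5 kcal/mol. The correction is a change in zero-point energy, the energy that every vibration keeps even at absolute zero: no molecule is gained or lost here, so the correction reflects stiffer or softer vibrations, not more or fewer of them. Across all classes, over 14,077 computed steps in which one molecule becomes another (none larger than 26 non-hydrogen atoms), around a median of 0.0 kcal/mol, four in five of the corrections lie from -0.9 kcal/mol to +1.8 kcal/mol; where no class is known, nothing is added to the electronic reaction energy; keep a margin of 1.8 kcal/mol. In this class by itself 127 steps are counted: a median correction of +1.8 kcal/mol, with four in five from +1.6 kcal/mol to +2.3 kcal/mol; this step's own correction lies over that range. Knowing the class sharpens the estimate: add 1.8 kcal/mol to the electronic reaction energy of a further step to reach the one with zero-point energy, margin 0.5 kcal/mol, that range's farthest reach from its median; such a margin covers the correction alone and says nothing of how accurate either reaction energy is. Here the rule by the count of molecules leaves -26.4 kcal/mol as it stands, and the calculation gives -23.9 kcal/mol: a gap of 2.5 kcal/mol, outside that rule's margin of 1.8 kcal/mol. The class's rule yields -26.4 kcal/mol plus 1.8 kcal/mol, that is -24.6 kcal/mol, and leaves 0.7 kcal/mol to the computed -23.9 kcal/mol: outside the class's margin of 0.5 kcal/mol; the nearer estimate is the class's.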